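Two bonds have to form in `N(CCCNC(c1ccc(-[c:8]2[n:11][n:7][c:2]([n:10][n:1]2)C)cc1)=O)CCN.[C@@H]12C[C@H](CC2)[CH:4]=[CH:5]1>>C(CN)NCCCNC(c1ccc([C@@:8]23[N:11]=[N:7][C@@:2]([C@H:5]4[C@@H]5CC[C@@H](C5)[C@@H:4]24)([N:10]=[N:1]3)C)cc1)=O`: C8-C4 and C2-C5. No bond breaks outright as drawn. Instead, C4-C5 falls to a single bond. In the ring of the substrate, C2-N7, C2-N10, C8-N1 and N11-C8 each drop to a single bond, while N7-N11 and N1-N10 each rise to a double bond.

As drawn, the step is a cycloaddition of an alkene to a tetrazine, as far as the bicycle that still holds nitrogen.

What sits on the reacting atoms? C2 carries a methyl group. C8 carries a benzene ring, and the para position of that ring holds an amide group with a chain of amines behind it. C4 and C5 are the two linked ring carbons of the norbornene, and each bears one hydrogen. In the substrate, C2 and C8 belong to one six-membered ring of two carbons and four nitrogens, with two nitrogens between them on either side. In the product, C2 and C8 are the bridgeheads of the bicycle, joined by three bridges: N7-N11, N1-N10 and C4-C5.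

The two ends of the reaction thus differ at C2 and C8. Are the two forming bonds equally long at the transition state, with a methyl group on one carbon and an aryl group on the other? C8-C4 in the transition state, 2.20 Å, is longer than C2-C5, 2.15 Å. For comparison, the product has a C8-C4 distance of 1.56 Å in the path's last minimum and C2-C5 at 1.55 Å at the product end.

GFN2-xTB yielded both the charges and the Wiberg bond orders. How far have the two new bonds come at the saddle point? The structure has C8-C4 with a bond order of 0.26 in the transition structure and C2-C5 with a bond order of 0.30.

What has become of the bonds that were multiple or shared around the ring? The double bond of the norbornene appears as C4-C5 with a bond order of 1.52. Around C8 the ring shows N11-C8 with a bond order of 1.25 and C8-N1 with a bond order of 1.22. Around C2 it shows C2-N7 with a bond order of 1.25 and C2-N10 with a bond order of 1.22. The two nitrogen pairs stand at N7-N11 with a bond order of 1.51 and N1-N10 with a bond order of 1.55.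

Which partner gives electrons to the other? The norbornene has given up electron density at the saddle point, and the substrate has taken up electron density at the transition state.

How large is the barrier? Now the energies, with the setting: gas-phase electronic energy, barriers counted from the separated molecules. The neural network potential OrbMol v2 gave both energies and geometries. The potential imitates ωB97M-V with def2-TZVPD. A small network taught on like steps at the potential's target DFT level corrected geometries and energies alike. For this step the computation shows an 8.4 kcal/mol barrier. The barrier rests on one starting conformer.

And where does the step stand once the bicycle has formed? The two sides differ by an energy change of -28.5 kcal/mol between the separated, relaxed molecules of both sides.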